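Bonds to settle for `Fc1cc(F)cc(C[N+:9]([B-:7](F)(F)[CH2:5][CH:1]=[CH2:3])=[CH2:8])c1>>Fc1cc(F)cc(C[N:9]([B:7](F)F)[CH2:8][CH2:3][CH:1]=[CH2:5])c1`: C3-C8 has to be made and C5-B7 has to be broken.

As drawn, from left to right, this step is a transfer of the allyl group from boron to the imine carbon within the adduct of an allylborane with an imine, over a ring of six, giving an aminoborane.

Left side, `[CH2:3]=[CH:1][CH2:5][B-:7](F)(F)[N+:9](=[CH2:8])Cc1cc(F)cc(F)c1`: one molecule, neutral overall, drawn with two formal charges, a minus on B7 and a plus on N9. The allyl group hangs on B7 through its methylene end C5. C1 and C3 are the two carbons of its double bond, with C3 as the terminal methylene. N9 carries the imine double bond to C8, a methylene carbon.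

Right side, `[CH2:5]=[CH:1][CH2:3][CH2:8][N:9](Cc1cc(F)cc(F)c1)[B:7](F)F`: again one neutral molecule, this time drawn with neither formal charge on B7 or N9.

Note to self on the bookkeeping: the new bond C3-C8 joins the terminal methylene of the allyl group to the imine carbon. C5-B7 is lost, and B7 ends up three-coordinate, against four-coordinate on the left. C1-C5 rises to a double bond. C3-C1 drops to a single bond. N9-C8 drops to a single bond. The carbon bound to boron on the left, C5, and the carbon bound to C8 on the right, C3, are opposite ends of the allyl group. The chain on N9 in the product runs C8, C3, C1, C5, a butenyl chain with C5 as its terminal methylene.

Also sitting on the reacting atoms: two fluorines on B7, and on N9 a benzyl group whose ring has fluorine at both meta positions.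

Both reaction energies are taken between the reactant and the product, each at its lowest located minimum, the reactant side's energy being taken off the product side's; geometries, harmonic frequencies and energies are all computed at B3LYP-D3(BJ)/def2-SVP in the gas phase; in this class one molecule becomes another.

A correction of +1.8 kcal/mol leads from this step's reaction energy of -25.9 kcal/mol in electronic energy to -24.1 kcal/mol with zero-point energy.

With the count of molecules unchanged no vibration is won from free motion or lost to it; each vibration holds zero-point energy even at absolute zero, and the correction comes from how stiff the vibrations are on either side.

Leaving the class aside and counting all 17,607 computed steps in which one molecule becomes another, none larger than 26 non-hydrogen atoms, the corrections have 0.0 kcal/mol as their median, and four in five of them lie from -0.9 kcal/mol to +1.9 kcal/mol; for a step whose class is not counted, that gives the rule by the count of molecules: the electronic reaction energy as it stands, margin 1.9 kcal/mol.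

In this class by itself 192 steps are counted: a median correction of +1.8 kcal/mol, with four in five from +1.5 kcal/mol to +2.1 kcal/mol; this step lies inside that range.

For a further step of the class: add 1.8 kcal/mol to its electronic reaction energy to obtain the one with zero-point energy; margin 0.3 kcal/mol, that range's farthest reach from its median, which covers at least four in five of the counted steps; both margins are on the correction between the two kinds of energy, neither on the level's own error.

Here the rule by the count of molecules leaves -25.9 kcal/mol as it stands, and the calculation gives -24.1 kcal/mol: a gap of 1.8 kcal/mol, inside that rule's margin of 1.9 kcal/mol.

With the class's median, -25.9 kcal/mol plus 1.8 kcal/mol, the estimate for this step, -24.1 kcal/mol, meets the computed value to the tenth; of the two the class's rule lands nearer.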